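Look first at what hangs on the reacting atoms. In the diene `FC(F)(F)/[CH:9]=[CH:3]/[CH:2]=[CH2:4]` the trifluoromethyl group sits on C9, while the other terminus, C4, is a plain methylene end. In the partner `C=CC(=O)[CH:6]=[CH2:7]` the reacting alkene is C6-C7, with the ketone carbonyl attached to C6 and a spare vinyl group on the other side of that carbonyl. What has to happen? C4-C6 forms and C9-C7 forms, and the product `C=CC(=O)[C@@H]1CC=C[C@@H](C(F)(F)F)C1` carries a six-membered ring as drawn. The path treated here is the exo one, with the enone s-cis.

How high would you put the climb from the drawings alone? The forecaster reasoned that the trifluoromethyl group should make the diene sluggish, while the ketone should help the alkene partner. It thought that this mismatch would push the climb above that of a well-paired couple, and that the exo, s-cis arrangement would add a further cost. For the reaction energy, the forecaster reasoned that trading two pi bonds for two sigma bonds should release much energy, and that neither substituent would alter this much.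

Now you need a convention: energies are given in electronic energy at ωB97M-V/def2-TZVP//B3LYP-D3(BJ)/def2-SVP in the gas phase, unless something else is named, and a barrier is counted from the separated molecules. For this saddle point the calculation finds a barrier in electronic energy above the separated molecules at ωB97M-V/def2-TZVP//B3LYP-D3(BJ)/def2-SVP in the gas phase that comes to 15.7 kcal/mol. On the height of the climb, the blind forecast of 23.0 kcal/mol for the barrier in electronic energy above the separated molecules at ωB97M-V/def2-TZVP//B3LYP-D3(BJ)/def2-SVP in the gas phase lies 7.3 kcal/mol over the calculated value. The ring closure itself comes with a reaction energy in electronic energy between the separate, relaxed molecules of the two sides at ωB97M-V/def2-TZVP//B3LYP-D3(BJ)/def2-SVP in the gas phase that comes to -48.8 kcal/mol. The blind forecast of -36.0 kcal/mol for the reaction energy in electronic energy between the separate, relaxed molecules of the two sides at ωB97M-V/def2-TZVP//B3LYP-D3(BJ)/def2-SVP in the gas phase lies 12.8 kcal/mol over the calculated value.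

Is that the only number you may call the barrier? Walk through the kinds of energy. To start, going from electronic energy to electronic energy with zero-point energy at B3LYP-D3(BJ)/def2-SVP in the gas phase raises the barrier, counted from the separated molecules, by 1.8 kcal/mol. As for enthalpy, going from electronic energy to enthalpy at B3LYP-D3(BJ)/def2-SVP in the gas phase moves the barrier, counted from the separated molecules, by 1.0 kcal/mol, which counts as about the same. With free energy you arrive at a barrier in free energy (harmonic, 1 atm) above the separated molecules at ωB97M-V/def2-TZVP//B3LYP-D3(BJ)/def2-SVP in the gas phase that comes to 30.5 kcal/mol. What is the treatment of low modes after Grimme? Each vibration's entropy is placed between that of a harmonic oscillator and that of a free rotor, the softer the vibration the closer to the rotor, while zero-point energy and enthalpy stay harmonic. Treated this way, the same saddle point has a barrier in free energy (low modes after Grimme, 1 atm) above the separated molecules at ωB97M-V/def2-TZVP//B3LYP-D3(BJ)/def2-SVP in the gas phase that comes to 31.3 kcal/mol. Change the standard state as well and you get a barrier in free energy (low modes after Grimme, 1 M) above the separated molecules at ωB97M-V/def2-TZVP//B3LYP-D3(BJ)/def2-SVP in the gas phase that comes to 29.4 kcal/mol.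

What do other levels say of the same geometries? Side by side, keeping the structures of the saddle point and of the minima on both sides as B3LYP-D3(BJ)/def2-SVP gave them, the barrier in electronic energy above the separated molecules in the gas phase is 8.6 kcal/mol at B3LYP-D3(BJ)/def2-SVP, 18.1 kcal/mol at B3LYP/6-31G(d), 10.0 kcal/mol at PBE0-D3(BJ)/def2-TZVP, 12.7 kcal/mol at ωB97X-D/def2-SVP and 15.7 kcal/mol at ωB97M-V/def2-TZVP.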